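`[Pd+:6]<-1<-2(<-[P:2](C)(C)CC[P:5]1(C)C)([c:1]1ccc(c(c1)/C=N\Nc1nncc3ccccc31)O)<-[CH:4](C#N)=[CH2:3]2`

The organic partner is an aryl ring held on Pd6 through C1, with a hydroxy group para to C1 and, on the neighbouring ring carbon, a hydrazone arm that leads out to a phthalazine. Acrylonitrile sits side-on on the same metal through C3 and C4, with the nitrile on C4. Here is the step:

`[Pd+:6]<-1<-2(<-[P:2](C)(C)CC[P:5]1(C)C)([c:1]1ccc(c(c1)/C=N\Nc1nncc3ccccc31)O)<-[CH:4](C#N)=[CH2:3]2>>[Pd+:6]<-12(<-[P:5](C)(CC[P:2]1(C)C)C)<-[c:1]1([CH2:3][C@H:4]2C#N)cc(c(O)cc1)/C=N\Nc1c2c(cccc2)cnn1`

Coordinates and energies come from a neural network potential, OrbMol v2. In the starting complex Pd6 holds bis(dimethylphosphino)ethane. P2 and P5 each carry methyl groups, and an ethane bridge joins them. The drawing shows an insertion of an alkene into a bond between cationic palladium and an aryl carbon. As drawn, C1-C3 forms, Pd6-C3 breaks and Pd6-C1 loosens. In the end structure C3 is a methylene joining C1 and C4, while C4 keeps the nitrile and sits on Pd6. The complex bears one positive charge in all, with no counterion. This is one step of the cycle, from a complex treated as already formed. The alkene starts in the plane of the other ligands, so no turn from an upright form is in the barrier. At the start C1 stands across Pd6 from P5, at the end C4 from P2, and no rearranged form was computed.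

The forecaster had the drawing, the kind of step, the method and a note on the starting form, but no number. The forecaster saw a cationic centre held by a compact, strongly donating chelate whose methyl groups added little crowding to the barrier. The aryl group was pictured moving to the unsubstituted C3, leaving C4 on the metal as an alkyl carbon stabilised by its cyano group. The forecaster read the hydroxy group para to C1 as making C1 electron-rich and a good migrating carbon, and took the electron-poor alkene as a good acceptor with an electrophilic C3. It judged that both effects pointed to an easy step, although this alkene held on less by donation and more by back-donation, which a cationic metal supplied poorly. It reasoned that the hydrazone and the phthalazine lay far from the changing bonds and set them aside. The forecaster expected a new carbon-carbon sigma bond at the expense of an alkene pi bond to make a clearly downhill step, with the gain limited by the weak contact between the metal and the ipso region of the ring. It pictured the saddle point as an ordinary four-centre arrangement, with Pd6-C1 only a little stretched.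

Now the calculation, starting with the new carbon-carbon link. C1-C3 goes from 2.65 Å through 2.07 Å at the transition state to 1.53 Å. On C1-C3 at the transition state the forecaster named 2.03 Å, which is 0.04 Å too short. Next comes the aryl carbon on the metal. Pd6-C1 goes from 2.07 Å at the start to 2.14 Å in the transition state. The forecast of 2.12 Å for Pd6-C1 at the saddle point proved 0.02 Å too short. Then the alkene carbons. At the saddle point Pd6-C3 stands at 2.31 Å; it is 2.34 Å at the start and 2.70 Å at the end. C4-C3 measures 1.43 Å at the saddle point, against 1.36 Å at the start and 1.53 Å at the end. Pd6-C4 goes from 2.14 Å at the transition state to 2.08 Å at the end. The chelate moves as well. Pd6-P5 passes from 2.36 Å at the start to 2.29 Å in the transition structure and to 2.23 Å at the end. Pd6-P2 passes from 2.27 Å through 2.30 Å at the saddle point to 2.35 Å.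

The energies come last. OrbMol v2 aims to copy ωB97M-V/def2-TZVPD; a small network taught at this level on like steps corrected its electronic energies. At the end C1 still fills a site on Pd6, and the drawing gives this looser hold as an arrow. The measure is gas-phase electronic energy, from the starting minimum. The step climbs over a barrier of 5.2 kcal/mol. The barrier comes from a single initial conformer. For the barrier the guess came to 15.0 kcal/mol, 9.8 kcal/mol too high. The step ends 23.1 kcal/mol below its start. That leaves 28.3 kcal/mol for the reverse step. The guess for the end minus the start, -14.0 kcal/mol, was 9.1 kcal/mol too high.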